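`C/[C:5](C1OCCO1)=[S+:3]\[O-:1].CO[C:2]#[CH:7]>>CO[C:2]1=[CH:7][O:1][S:3][C@:5]1(C)C1OCCO1`

`CCC/[C:5](C)=[S+:3]/[O-:1].CO[C:2]#[CH:7]>>CCC[C@@:5]1(C)[S:3][O:1][CH:7]=[C:2]1OC`

Taken from left to right as drawn, each of the two reactions is a 1,3-dipolar cycloaddition of a sulfine (a thiocarbonyl oxide) to an alkyne.

Same in both: the alkyne on the left, with a methoxy group on C2 and a hydrogen on C7, and a sulfine with C5 doubly bonded to S3, O1 on S3, a formal plus on S3, a formal minus on O1 and a methyl group on C5. Each left-hand side is these two separate molecules; each right-hand side is one neutral molecule with a five-membered ring running C5, S3, O1, C7, C2. The right-hand side has two bonds that the left-hand side lacks: C5-C2 and O1-C7 are new. No bond is gone outright. C5-S3 drops to a single bond, and C2-C7 is triple on the left and double in the ring. The formal charges on S3 and O1 are gone. The one changed group is the second substituent on C5. In the 1,3-dioxolan-2-yl member it is a five-membered ring with two oxygens, joined to C5 through the carbon between those oxygens; in the propyl member it is a straight chain of three carbons, joined through its end carbon. On each side of both reactions that group sits directly on C5, an atom whose bonds change, and on the right-hand side C5 is a ring atom bonded to S3 and C2.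

The four reaction energies are electronic energies, computed for the gas phase; lower means further towards the negative; at 1.0 kcal/mol or less apart, two reaction energies are too close to call; at neither level is a structure relaxed again: reactants and products stand as optimised at B3LYP-D3(BJ)/def2-SVP; both reaction energies are defined alike: the difference between the separate, relaxed molecules of the two sides, with the left-hand side subtracted.

The 1,3-dioxolan-2-yl member's reaction energy at B3LYP/def2-SVP amounts to -60.2 kcal/mol, the propyl member's to -56.5 kcal/mol: the 1,3-dioxolan-2-yl member is lower in reaction energy by 3.7 kcal/mol.

At B3LYP-D3(BJ)/def2-SVP, -67.5 kcal/mol is computed as the reaction energy of the 1,3-dioxolan-2-yl member, -63.8 kcal/mol as that of the propyl member; the 1,3-dioxolan-2-yl member's reaction energy is the lower of the two, by 3.7 kcal/mol.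

The difference, the propyl member's reaction energy less the 1,3-dioxolan-2-yl member's, is what a formal exchange would cost or give: the propyl member's reaction forwards together with the 1,3-dioxolan-2-yl member's backwards.

Between B3LYP/def2-SVP and B3LYP-D3(BJ)/def2-SVP the shifts in reaction energy are -7.3 kcal/mol for the 1,3-dioxolan-2-yl member, -7.3 kcal/mol for the propyl member: the difference stays at +3.7 kcal/mol, the same to the tenth.

The count for this class covers 617 pairs built from 500 reactions: the median sizes are 8.3 kcal/mol for the shift of a reaction energy and 0.7 kcal/mol for the change of a difference; in eight pairs out of ten the change stays at 1.3 kcal/mol or less; 467 pairs can be ranked at B3LYP/def2-SVP, and at B3LYP-D3(BJ)/def2-SVP the ranking is unchanged in 425, reversed in 1 and lost, as too close, in 41; this pair is one of the pairs counted for the class.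

For a pair of the class that was not counted, no correction is applied: the difference at B3LYP/def2-SVP is taken over at B3LYP-D3(BJ)/def2-SVP, and eight times out of ten that misses by 1.3 kcal/mol or less; the ranking is kept in 425 of 467 ranked pairs; one reaction energy alone shifts by 8.3 kcal/mol in the median, at least double the 0.7 kcal/mol of a difference; the 1.3 kcal/mol reflects how the differences scatter, not how accurate either level is.

In this pair the difference is the same to the tenth at both settings, within the rule's 1.3 kcal/mol; the 1,3-dioxolan-2-yl member stays the lower member, at B3LYP/def2-SVP and at B3LYP-D3(BJ)/def2-SVP.

How often such an estimate holds was counted on some computed cases of the class; for further cases it may hold less often.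

A basis as small as def2-SVP describes oxidised sulfur poorly. On the same geometries the more reliable ωB97M-V/def2-TZVP gives reaction energies of -56.7 kcal/mol for the 1,3-dioxolan-2-yl member and -53.3 kcal/mol for the propyl member.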